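`S(Nc1nccs1)(=O)(c1cc(Cl)c(N[CH2:2][C@H:7]2[CH2:4][N:8]([OH:1])[CH2:5][CH2:6][CH2:3]2)cc1F)=O`

A: The rings here are a thiazole, a benzene and a piperidine. A sulfonamide link joins the thiazole to the benzene, which also carries a chlorine and a fluorine. An amine nitrogen and the methylene C2 then lead from the benzene to C7 of the piperidine. Here is the drawing: `S(Nc1nccs1)(=O)(c1cc(Cl)c(N[CH2:2][C@H:7]2[CH2:4][N:8]([OH:1])[CH2:5][CH2:6][CH2:3]2)cc1F)=O`.

B: Which atoms move?

A: The moving part is the ring C7-C4-N8-C5-C6-C3, with the hydroxyl oxygen O1 on N8 and the arm through C2 on C7. The thiazole and the benzene stay out of it.

B: What kind of step is it?

A: The step is a piperidine ring leaving its chair.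

B: Where do the figures come from?

A: The origin of energies and coordinates is a neural network potential named OrbMol v2. The start is a specific chair. The chair is the one in which C2 on C7 is equatorial and O1 on N8 is axial.

B: Does it lie below the other chair?

A: Whether this chair is the lower of the two was not computed. A chair stands at the start and a twist-boat at the end.

B: The forecaster, who saw only the drawing and the motion, began from the familiar cost of leaving a cyclohexane-like chair through a half-chair-type barrier on the way to a twist-boat. Nitrogen N8 in place of a carbon seemed to carry a smaller torsional penalty around its bonds, with no hydrogen to eclipse on its lone-pair side, and that trimmed both the barrier and the endpoint. O1 axial on N8 looked mildly strained by contacts with axial hydrogens across the ring, and twisting relieved those contacts, which brought the twist-boat down further relative to the start. The aminomethyl arm on C7 began equatorial and was judged to settle pseudo-equatorial in the twist-boat at little cost, with the remote sulfonamide a spectator. A weak contact from the arm's amine hydrogen or the hydroxyl in the twisted form seemed able to add a little stabilisation. The forecaster therefore committed to a barrier a little below the carbocyclic value and a twist-boat sitting somewhat under the usual gap above the start.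

A: Now the calculation. In the chair the total pucker of the ring is 0.56 Å, at the transition state 0.53 Å, in the twist-boat 0.73 Å. The angle sum at N8 is about 325° in the chair, 323° in the transition structure and about 325° in the twist-boat.

B: And the energies?

A: The measure is gas-phase electronic energy, from the first minimum. The path crosses a saddle point 11.2 kcal/mol above the start. One initial conformer stands behind the barrier. The guess for the barrier, 9.5 kcal/mol, came out 1.7 kcal/mol too low.

B: Where does the path end?

A: Counted from the start, the final form is 6.8 kcal/mol higher. The guess for end minus start, 4.2 kcal/mol, turned out 2.6 kcal/mol too low. The twist-boat then faces a return barrier of 4.4 kcal/mol.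

B: What stands behind these energies?

A: The potential imitates ωB97M-V in def2-TZVPD.

B: What lies outside this path?

A: Other ways out of this chair, and the other chair, were not computed.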